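`CN(C)[C:8](=[S:6])[O:4][CH2:1]/[CH:5]=[CH:9]/C#N`

Student: Can you walk me through this rearrangement, from the structures to the energies?

Tutor: Gladly, and we will go slowly. Begin with the ring of six atoms in which the bonds change, S6, C8, O4, C1, C5 and C9, and keep these labels in view as you read the reaction: `CN(C)[C:8](=[S:6])[O:4][CH2:1]/[CH:5]=[CH:9]/C#N>>CN(C)[C:8]([S:6][C@H:9](C#N)[CH:5]=[CH2:1])=[O:4]`.

The step drawn here, read from left to right, is a [3,3] rearrangement of an O-allylic thiono compound to the S-allylic thiolo compound, drawn as one step.

Now walk along these atoms in the reactant. C8 carries the dimethylamino group, and it is joined to S6 by a double bond and to O4 by a single bond. O4 is joined to the methylene carbon C1, C1 to C5 by a single bond, and C5 to C9 by a double bond. C9 carries the cyano group and one hydrogen. S6 and C9 are the two ends of this chain of six atoms, with no bond drawn between them.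

Now compare the product as drawn. S6-C9 forms, and O4-C1 breaks. C8-O4 rises to a double bond, S6-C8 drops to a single bond, C5-C9 drops to a single bond, and C1-C5 rises to a double bond. In the drawn product, C9 carries S6, C5, the cyano group and one hydrogen, C1 is a terminal methylene group joined to C5, and C8 keeps the dimethylamino group.

Two conventions come next. The bond orders are of Wiberg's kind, in the IAO basis. What follows is electronic energy at B3LYP-D3(BJ)/def2-SVP in the gas phase, with each barrier counted from the minimum at the reactant end of the path, wherever nothing else is named. Along the path the bonds change in one stage.

Watch the atom pairs S6-C9 and O4-C1: the point at 24% of the stretch of the path in which the bonds change has an electronic energy at B3LYP-D3(BJ)/def2-SVP in the gas phase of 25.6 kcal/mol above the minimum at the reactant end of the path, with 2.62 Å for S6-C9 (bond order 0.18), 1.73 Å for O4-C1 (0.64).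

Where on the way does the transition state for S6-C9 and O4-C1 lie? 38% of the stretch of the path in which the bonds change lies before the transition state. At the transition state the two forming and breaking bonds stand, on average, at 45% of their change in bond order; under 40% counts as early and over 60% as late, so it is central; the per cent of the stretch measures something else, the place on the way.

How high is that transition state? The climb to it comes out as a barrier of 28.3 kcal/mol at B3LYP-D3(BJ)/def2-SVP in the gas phase, in electronic energy, above the minimum at the reactant end of the path. Beside it stands a barrier of 35.2 kcal/mol at ωB97M-V/def2-TZVP//B3LYP-D3(BJ)/def2-SVP in the gas phase, in electronic energy, above the minimum at the reactant end of the path.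

Return to S6-C9 and O4-C1: the point at 74% of the stretch of the path in which the bonds change has an electronic energy at B3LYP-D3(BJ)/def2-SVP in the gas phase of 19.6 kcal/mol above the minimum at the reactant end of the path, with 2.23 Å for S6-C9 (bond order 0.71), 2.30 Å for O4-C1 (0.08).

The point at 74% of that stretch is not the path's end: its energy stands 25.1 kcal/mol above the minimum at the product end of the path. The calculation gives a -5.5 kcal/mol reaction energy at B3LYP-D3(BJ)/def2-SVP in the gas phase, in electronic energy, between the minima at the two ends of the path.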